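Bonds to make and break, read off `CC(=O)[N-:4]/[N+:3](C)=[N:1]/C.c1coc([C:9]#[CH:6])c1>>CC(=O)[N:4]1[N:3](C)[N:1](C)[C:9](c2ccco2)=[CH:6]1`: N1-C9 and N4-C6 are new, while N1-N3 goes from double to single and C9-C6 from triple to double. The step drawn here, read from left to right, is a 1,3-dipolar cycloaddition of an azimine to an alkyne.

The azimine `C/[N:1]=[N+:3](\C)[N-:4]C(C)=O` is an open chain of three nitrogens, N4, N3 and N1 in that sequence. As drawn, N3 in the middle carries the formal plus charge and a methyl group, and a double bond joins it to N1, which carries a second methyl group. N4 carries the formal minus charge and an acetyl group, attached through the carbonyl carbon. The two ends of the chain therefore differ: one bears methyl, the other acetyl.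

The alkyne `[CH:6]#[C:9]c1ccco1` is terminal. C6 carries the hydrogen. C9 carries a furan ring, attached through the ring carbon next to the ring oxygen, and that ring is drawn unchanged on both sides of the arrow.

The ends pair up like this: N1, the methyl-bearing end of the chain, bonds to C9, the furan-bearing alkyne carbon, and N4, the acetyl-bearing end, bonds to C6, the hydrogen-bearing alkyne carbon. N3 gains no new partner. No atom leaves: every atom of both molecules is in the product.

What is new in the product `CC(=O)[N:4]1[CH:6]=[C:9](c2ccco2)[N:1](C)[N:3]1C` is the five-membered ring closed by N1-C9 and N4-C6: three nitrogens in a row plus the two former alkyne carbons, which now share the ring's double bond. Both formal charges are gone.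

Both barriers are electronic energies in the gas phase, counted from the separated molecules, on geometries from B3LYP-D3(BJ)/def2-SVP. 6.0 kcal/mol at B3LYP-D3(BJ)/def2-SVP, 13.0 kcal/mol at ωB97M-V/def2-TZVP: this step's barrier moves by +7.0 kcal/mol between the two. The 255 steps of its class computed alike show +6.0 kcal/mol in the median for that change, eight of ten between +3.8 kcal/mol and +7.3 kcal/mol: this step lies inside that span. What to allow for on a next step of this class computed alike: 2.2 kcal/mol around the barrier at B3LYP-D3(BJ)/def2-SVP with the class's median added, as in eight of ten or more of these steps. Tried on this step: 12.0 kcal/mol expected, 13.0 kcal/mol found at ωB97M-V/def2-TZVP: off by 1.0 kcal/mol, inside the allowance.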